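Let us put the two reactants on the board, `C[CH:8]=[CH2:2]` and `N[CH2:6][CH:1](N)[NH2:7]`, with the products `[H]/[N:7]=[CH:1]\N` and `C[CH:8]([CH3:2])[CH2:6]N` beside them, and begin where the forecaster began. The forecaster thought at once of a group transfer around a ring of six reacting atoms. It reasoned that one partner would give up both a hydrogen and a carbon to the alkene. The forecaster judged the shift of a saturated carbon from one carbon to another to be very costly. It pictured the migrating carbon as bound in part to both of its neighbours, and it expected poor overlap there. The forecaster argued that an alkene without any activating group should make the barrier higher again. Against that, it reasoned that the amino group and the nitrogen next to the departing carbon would stabilise the developing amidine, though it was mistaken about that nitrogen, which leaves with C6; only the nitrogens on C1 belong to the amidine. The forecaster concluded that this help should place the barrier near the bottom of the range it thought usual for transfers of a hydrogen plus an alkyl group.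

For the hydrogen, the forecaster reasoned from polarity. It thought that the breaking carbon-carbon bond would separate toward a cation-like and an anion-like fragment, and that negative charge would gather on the alkene carbon that receives the proton. The forecaster expected the hydrogen to be roughly in the middle between nitrogen and carbon, and it guessed a stretched bond to nitrogen and a partly made bond to carbon. Overall, the forecaster expected a central transition state.

Before any numbers, let us read the drawing for ourselves. H7 sits on N7 in the reactant and on C2 in the product. C6 is bonded to C1 in the reactant and to C8 in the product. So H7-C2 forms and C6-C8 forms, while N7-H7 breaks and C1-C6 breaks. C1-N7 rises to a double bond, and C8-C2 drops to a single bond. The six reacting atoms are C1, C6, C8, C2, H7 and N7.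

The saddle point and the energies are the RGD1 data set's: electronic energies at B3LYP-D3/TZVP in the gas phase, each side as the set optimised it, each molecule on its own. The set assigned the saddle point to this reaction with a trained classifier and reports no path followed from it at a DFT level. Bond orders (Wiberg, IAO basis) and IAO charges are ours, at B3LYP-D3(BJ)/def2-SVP on the set's geometries.

We look at the hydrogen end of the ring. The optimised saddle point has H7-C2 at 1.82 Å at the transition state. On that distance: the forecast of 1.45 Å for H7-C2 was 0.37 Å too short. On the nitrogen side of the same hydrogen we find N7-H7 at 1.08 Å. The forecast of 1.25 Å for N7-H7 was 0.17 Å too long.

Now the carbon end. There the geometry shows C6-C8 at 2.30 Å and C1-C6 at 2.62 Å. The bond orders let us set the two forming bonds side by side: the bond order of C6-C8 at the transition state, 0.43, is larger than that of H7-C2, 0.16. For the two breaking bonds, the bond order of C1-C6 at the transition state, 0.16, is smaller than that of N7-H7, 0.72. The two bonds that only change their order come out as C1-N7 with a bond order of 1.42 at the transition state and C8-C2 with a bond order of 1.50.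

How far has each bond come? At the carbon end, C1-C6 has made 83% of its change in bond order, and C6-C8 has made 44% of its change in bond order. At the hydrogen end, H7-C2 has made 17% of its change in bond order, and N7-H7 has made 22% of its change in bond order. Over the whole ring, the four forming and breaking bonds have made 42% of their change in bond order on average. As to where the saddle point lies between the two sides: the blind forecast that the transition state would be central holds: this is a central transition state.

That leaves the energies. Between the two sides of the equation we have a reaction energy that comes to -16.8 kcal/mol. The way back has a reverse barrier of 88.2 kcal/mol above the separate products. In the forward direction the calculation gives a 71.4 kcal/mol barrier above the separate reactants. For this height, the blind forecast of 78.0 kcal/mol for the barrier was 6.6 kcal/mol too high.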